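`[C:3](=[O:8])([N:5]1[CH2:2][CH2:1][CH:6]([CH2:9]N2CCC(c3noc4cc(ccc34)F)CC2)[CH2:7][CH2:4]1)c1ccccc1`

A: A fluorinated benzisoxazole holds a piperidine through the isoxazole carbon next to the ring nitrogen, and that piperidine is joined at the carbon across from its own nitrogen. Its nitrogen reaches through the methylene C9 to C6 of another piperidine, whose nitrogen N5 carries a benzoyl group built from C3, O8 and a phenyl ring.

`[C:3](=[O:8])([N:5]1[CH2:2][CH2:1][CH:6]([CH2:9]N2CCC(c3noc4cc(ccc34)F)CC2)[CH2:7][CH2:4]1)c1ccccc1`

B: The moving part is the ring C2-C1-C6-C7-C4-N5, the piperidine under the benzoyl group. No bond forms or breaks: this is a piperidine ring passing out of its chair. The rest of the molecule hangs from C6 and N5 and keeps all its bonds. Behind both energies and geometries stands OrbMol v2, which is a neural network potential.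

A: Where does the chain through C9 begin?

B: C9 on C6 is equatorial in the starting chair. A chair lies at the start and a boat-like form at the end.

A: The forecaster saw only the drawing and the motion, and took the benzoyl group on N5 as the main feature, with N5 flat and conjugated with the carbonyl. Torsions around such a nitrogen seemed softer than those around a pyramidal centre, and there was no nitrogen inversion to manage. C2 and C4 lay nearly in the amide plane, one pressed against the carbonyl oxygen and the other against the phenyl ring, but the forecaster judged that this strain existed in both forms and largely cancelled. Starting from the familiar cyclohexane ring, the forecaster lowered both its barrier and its twist-boat energy a little, since cheaper torsions about C2-N5 and C4-N5 removed some eclipsing. C9 could stay pseudo-equatorial at a small penalty, and the distant fluorinated unit was treated as a spectator. The forecast ended with a shallow intermediate behind a barrier somewhat under that of cyclohexane.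

B: The potential was built to copy ωB97M-V in def2-TZVPD. Its numbers can now stand beside that forecast, energies first and geometry after.

A: Begin with the climb.

B: Gas-phase electronic energy is meant, measured from the first minimum, if nothing else is said. The ring pays a barrier of 6.3 kcal/mol in electronic energy and a free energy barrier of 7.6 kcal/mol at 298 K (Grimme's treatment of low modes). The path began from a single starting conformer.

A: For the barrier in electronic energy the guess stood at 9.8 kcal/mol, 3.5 kcal/mol too high.

B: Counted from the start, the final form is 1.4 kcal/mol higher in electronic energy. The free energy of the step at 298 K comes to 2.3 kcal/mol.

A: The guess for end minus start in electronic energy, 4.7 kcal/mol, lay 3.3 kcal/mol too high. The boat-like form keeps a barrier of 4.9 kcal/mol in electronic energy for the way back. What does the ring itself do along the path?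

B: The ring's puckering amplitude goes from 0.56 Å in the chair to 0.54 Å at the transition state and to 0.69 Å in the boat-like form. At the transition state the twist about C3-N5 (zero when flat) comes to about 25°. That ends the path from the starting chair. This is the first leg of a ring inversion; the way on to the other chair was not computed.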